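Start with the groups on the reacting atoms in `C[C:6]#[N+:2][O-:1].C/[N:7]=[CH:3]/CC(F)(F)F>>C[C:6]1=[N:2][O:1][C@@H:3](CC(F)(F)F)[N:7]1C`: a methyl group on C6 of the nitrile oxide, a methyl group on N7 of the imine, and on C3 a hydrogen and a methylene carrying a trifluoromethyl group. As drawn, from left to right, this step is a 1,3-dipolar cycloaddition of a nitrile oxide to an imine. What does each molecule bring? The nitrile oxide is a chain of three atoms, C6, N2 and O1, with a triple bond C6-N2, a formal plus charge on N2 and a formal minus charge on O1. The imine has its double bond between N7 and C3. Which bonds have to change? Two bonds form: C6-N7 joins the nitrile oxide carbon to the imine nitrogen, and O1-C3 joins the oxygen to the imine carbon. N7-C3 drops to a single bond, and C6-N2 is drawn as a double bond in the product. What is new in the product? You get an uncharged ring of five atoms, in which C3 bears both oxygen and nitrogen and is a stereocentre, while N7 bears three carbons.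

Counted from the separated molecules: electronic energies, gas phase, geometries from B3LYP-D3(BJ)/def2-SVP throughout. Between B3LYP-D3(BJ)/def2-SVP and B3LYP-D3(BJ)/def2-TZVP this step's barrier moves by +2.5 kcal/mol: from 7.4 kcal/mol to 9.9 kcal/mol. Its class, 76 steps computed alike, has a median of +3.1 kcal/mol for that change, with eight of ten from +2.1 kcal/mol to +4.2 kcal/mol: this step lies inside that span. The B3LYP-D3(BJ)/def2-TZVP barrier of a next step computed alike is estimated from its B3LYP-D3(BJ)/def2-SVP barrier by adding the class's median, and 1.1 kcal/mol is the allowance: eight of ten or more of the counted steps lay inside. The bare distance between this step's two barriers is 2.5 kcal/mol; the sum comes to 10.5 kcal/mol with the median, 0.6 kcal/mol away: within the allowance. This step is one of the 76 steps counted.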